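I keep seeing different numbers for one and the same step, so what does "the barrier" of this step actually mean?

Begin with the bonds in `CO[C:8](=[S:2])[O:6][c:5]1ccc(-c2ccccc2F)cc1>>CO[C:8]([S:2][c:5]1ccc(-c2ccccc2F)cc1)=[O:6]`: C5-S2 has to form and C5-O6 has to break. Read the two sides against each other. On the left, the six-membered ring with the fluorophenyl group opposite C5 is bonded to O6; on the right, that same ring is bonded to S2. C8 keeps its three neighbours throughout: the methoxy oxygen, O6 and S2. In the same step, C8-S2 drops to a single bond and O6-C8 rises to a double bond. As drawn, from left to right, this step is a 1,3 shift of an aryl group from oxygen to sulfur in O-aryl thiono compounds.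

The path between these two structures passes over a saddle point, and two things are open. How high does that saddle point stand above the reactant? And how much does the figure depend on the method that supplies the energy? A barrier means something once you say what is counted and from where, so let us fix that.

For this step, the setting, unless another is named: electronic energy, ωB97M-V/def2-TZVP//B3LYP-D3(BJ)/def2-SVP, the gas phase, with a barrier measured from the reactant at its lowest located minimum. The saddle point has a barrier that comes to 45.3 kcal/mol above the reactant at its lowest located minimum, in electronic energy at ωB97M-V/def2-TZVP//B3LYP-D3(BJ)/def2-SVP in the gas phase.

Now leave the geometries exactly as they are, and swap the method that supplies the energy. What happens to the number for the same structures? The barrier in electronic energy above the reactant at its lowest located minimum in the gas phase, always with the saddle point and the minima on both sides as optimised at B3LYP-D3(BJ)/def2-SVP, comes to 43.7 kcal/mol at B3LYP-D3(BJ)/def2-SVP, 42.7 kcal/mol at B3LYP/6-31G(d), 42.4 kcal/mol at PBE0-D3(BJ)/def2-TZVP and 45.3 kcal/mol at ωB97M-V/def2-TZVP. Set one of these against the method that optimised the geometries. From B3LYP-D3(BJ)/def2-SVP to PBE0-D3(BJ)/def2-TZVP//B3LYP-D3(BJ)/def2-SVP the barrier, counted from the reactant at its lowest located minimum, falls by 1.3 kcal/mol; both barriers are in electronic energy in the gas phase. Every one of those figures describes the same saddle point, which is what you have been seeing: the number travels with the method named beside it.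

Where does the step lead once the saddle point is crossed? The path ends with a reaction energy of -18.7 kcal/mol between the minima at the two ends of the path, in electronic energy at ωB97M-V/def2-TZVP//B3LYP-D3(BJ)/def2-SVP in the gas phase. The same path has a reaction energy of -16.7 kcal/mol between the minima at the two ends of the path, in electronic energy at B3LYP-D3(BJ)/def2-SVP in the gas phase.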